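Look at what sits on the reacting atoms in `CS(=O)(=O)/[CH:5]=[CH:9]/[CH:3]=[CH2:4].CO/[CH:1]=[CH:2]/C#N>>CO[C@H:1]1[CH2:4][CH:3]=[CH:9][C@@H:5](S(C)(=O)=O)[C@@H:2]1C#N`. On the four-carbon chain, C5 carries the methylsulfonyl group, C4 is a bare methylene end, and C3 and C9 lie between them. On the other partner, C1 carries the methoxy group and C2 carries the cyano group. Which bonds change? Read the product and you see that C4-C1 forms and C5-C2 forms, so a six-membered ring closes. C4-C3 drops to a single bond, C9-C5 drops to a single bond, C1-C2 drops to a single bond, and C3-C9 rises to a double bond. As drawn, from left to right, this step is a Diels-Alder reaction. The saddle point here is the exo one, with the cyano group as the reference group.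

How high is it? And when you quote a barrier, from where do you count, and with which method? Fix one convention for the energies: the setting, unless another is named: electronic energy, ωB97M-V/def2-TZVP//B3LYP-D3(BJ)/def2-SVP, the gas phase, with a barrier measured from the separated molecules. For this saddle point the calculation gives a 25.2 kcal/mol barrier in electronic energy above the separated molecules at ωB97M-V/def2-TZVP//B3LYP-D3(BJ)/def2-SVP in the gas phase.

Where does that count start? At the separated molecules, yet the two partners also form a complex, and that minimum is a starting point of its own. How far apart do the two zeros lie? Counted from the complex of the two partners the barrier in electronic energy at B3LYP-D3(BJ)/def2-SVP in the gas phase is 12.5 kcal/mol higher than counted from the separated molecules. One caution: in a basis of this size each partner borrows the other's basis functions once the two are close, which lowers the complex and the transition state by a few kcal/mol against the separated molecules (basis-set superposition). And with the complex as zero, in the setting you began with? That start carries a 32.3 kcal/mol barrier in electronic energy above the complex of the two partners at ωB97M-V/def2-TZVP//B3LYP-D3(BJ)/def2-SVP in the gas phase.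

Now hold the structures still and change only the method. What do you get? One set of structures, the saddle point and the minima on both sides as optimised at B3LYP-D3(BJ)/def2-SVP, gives a barrier in electronic energy above the separated molecules in the gas phase of 16.1 kcal/mol at B3LYP-D3(BJ)/def2-SVP, 20.3 kcal/mol at M06-2X/6-31G(d), 24.0 kcal/mol at ωB97X-D/6-311+G(d,p), 27.0 kcal/mol at ωB97X-D/def2-TZVP and 25.2 kcal/mol at ωB97M-V/def2-TZVP. How large is each shift against the geometry's own level? From B3LYP-D3(BJ)/def2-SVP to M06-2X/6-31G(d)//B3LYP-D3(BJ)/def2-SVP the barrier, counted from the separated molecules, rises by 4.2 kcal/mol; both barriers are in electronic energy in the gas phase. Next in the row, from B3LYP-D3(BJ)/def2-SVP to ωB97X-D/6-311+G(d,p)//B3LYP-D3(BJ)/def2-SVP the barrier, counted from the separated molecules, rises by 7.9 kcal/mol; both barriers are in electronic energy in the gas phase. And for the third of these, from B3LYP-D3(BJ)/def2-SVP to ωB97X-D/def2-TZVP//B3LYP-D3(BJ)/def2-SVP the barrier, counted from the separated molecules, rises by 10.9 kcal/mol; both barriers are in electronic energy in the gas phase.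

Where does the step lead? The path closes with a reaction energy of -28.3 kcal/mol in electronic energy between the minima at the two ends of the path at B3LYP-D3(BJ)/def2-SVP in the gas phase. The step shows a reaction energy of -31.5 kcal/mol in electronic energy between the minima at the two ends of the path at ωB97M-V/def2-TZVP//B3LYP-D3(BJ)/def2-SVP in the gas phase.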